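Start with what sits around the reacting atoms. In `C=CC[N+:9](=[CH2:6])[O-:5]` the carbon C6 is a bare methylene end, doubly bonded to N9. That nitrogen carries a formal positive charge, an allyl group and the negatively charged oxygen O5. In `NC(=O)[CH:3]=[CH2:4]` the alkene carbon C3 holds the primary amide group, while C4 is an unsubstituted methylene end. The allyl group has an alkene of its own, but it appears unchanged in the product `C=CC[N:9]1[CH2:6][C@H:3](C(N)=O)[CH2:4][O:5]1`.

The product tells which atoms join. The new bond C6-C3 links the two carbons, and the new bond O5-C4 links the oxygen to the free alkene end. C6-N9 drops to a single bond, and C3-C4 drops to a single bond as well. The amide-bearing carbon C3 becomes a stereocentre, placed between C6 and C4 in the product ring. At the saddle point the reacting atoms form a ring of five atoms, with an exo shape and with the amide carbonyl group s-trans to the reacting C3-C4 double bond.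

The saddle point and the minima on both sides were optimised at B3LYP-D3(BJ)/def2-SVP, and every other level is a single point on those geometries. How high is the barrier at the geometry's own level, and what do the other two levels make of the same step? A word on conventions: what follows is electronic energy at B3LYP-D3(BJ)/def2-SVP in the gas phase wherever nothing else is named, with each barrier counted from the separated molecules.

For the cycloaddition the calculation gives a barrier of 4.2 kcal/mol in electronic energy above the separated molecules at B3LYP-D3(BJ)/def2-SVP in the gas phase. The next level returns a barrier of 7.2 kcal/mol in electronic energy above the separated molecules at M06-2X/6-311+G(d,p)//B3LYP-D3(BJ)/def2-SVP in the gas phase. The remaining level yields a barrier of 5.9 kcal/mol in electronic energy above the separated molecules at PBE0-D3(BJ)/def2-TZVP//B3LYP-D3(BJ)/def2-SVP in the gas phase.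

What about the energy of the ring closure as a whole? At the geometry's own level there is a reaction energy in electronic energy between the separate, relaxed molecules of the two sides at B3LYP-D3(BJ)/def2-SVP in the gas phase that comes to -33.2 kcal/mol. Next comes a reaction energy in electronic energy between the separate, relaxed molecules of the two sides at M06-2X/6-311+G(d,p)//B3LYP-D3(BJ)/def2-SVP in the gas phase that comes to -37.1 kcal/mol. Then there is a reaction energy in electronic energy between the separate, relaxed molecules of the two sides at PBE0-D3(BJ)/def2-TZVP//B3LYP-D3(BJ)/def2-SVP in the gas phase that comes to -35.0 kcal/mol.

Now the shifts in the barrier, in the same order. Set against B3LYP-D3(BJ)/def2-SVP, M06-2X/6-311+G(d,p)//B3LYP-D3(BJ)/def2-SVP raises the barrier, counted from the separated molecules, by 3.0 kcal/mol, both in electronic energy in the gas phase. Set against B3LYP-D3(BJ)/def2-SVP, PBE0-D3(BJ)/def2-TZVP//B3LYP-D3(BJ)/def2-SVP raises the barrier, counted from the separated molecules, by 1.8 kcal/mol, both in electronic energy in the gas phase.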